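`CO[C:3]1=[CH:9][C:8](=O)[C@H:4]1C>>CO/[C:3]([CH:9]=[C:8]=O)=[CH:4]\C`

`CC(=O)c1ccc([C:3]2=[CH:9][C:8](=O)[C@@H:4]2C)cc1>>CC(=O)c1ccc(/[C:3]([CH:9]=[C:8]=O)=[CH:4]\C)cc1`

The two reactions shown share their class: either one, taken from left to right as drawn, is an electrocyclic ring opening of a cyclobutenone to a vinylketene.

Both reactions share one reacting skeleton, and its atoms carry the same labels in each. On the left-hand side of the methoxy member and of the 4-acetylphenyl member stands a four-membered carbocycle of C3, C9, C8 and C4: C3 is doubly bonded to C9, C8 is a ketone carbon bearing its oxygen, and C4 bears a methyl group and one hydrogen. On the right-hand side of each stands an open chain, with the ring gone. There C8 holds two double bonds, one to its oxygen and one to C9, and the ketene unit so formed is attached through C9 to C3.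

In both reactions C8-C4 breaks. C8-C9 rises to a double bond, C3-C4 rises to a double bond, and C9-C3 drops to a single bond.

The one group that differs stands on C3, an atom whose bonds change, on both sides of each reaction. In the methoxy member, C3 carries the oxygen of the methoxy group, and that oxygen bears a methyl group. In the 4-acetylphenyl member, C3 carries a carbon of a benzene ring directly, and the acetyl group stands para to C3 on that ring, further off.

The four reaction energies are electronic energies, computed for the gas phase; right-hand side less left-hand side, taken between the reactant and the product, each at its lowest located minimum: that is either member's reaction energy; the four numbers rest on the structures optimised at B3LYP-D3(BJ)/def2-SVP; which member has the lower, that is the more negative, reaction energy is said only for differences above 1.0 kcal/mol.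

At B3LYP-D3(BJ)/def2-SVP the methoxy member shows a reaction energy of 5.1 kcal/mol, the 4-acetylphenyl member one of 0.3 kcal/mol; the two differ by 4.8 kcal/mol, with the 4-acetylphenyl member the lower.

The methoxy member has a reaction energy of 3.3 kcal/mol at B3LYP-D3(BJ)/def2-TZVP, the 4-acetylphenyl member one of -1.9 kcal/mol, so that the 4-acetylphenyl member lies 5.2 kcal/mol lower.

The difference, the 4-acetylphenyl member's reaction energy less the methoxy member's, is what a formal exchange would cost or give: the 4-acetylphenyl member's reaction forwards together with the methoxy member's backwards.

On going from B3LYP-D3(BJ)/def2-SVP to B3LYP-D3(BJ)/def2-TZVP the reaction energy of the methoxy member shifts by -1.8 kcal/mol, the one of the 4-acetylphenyl member by -2.2 kcal/mol: the difference goes from -4.8 kcal/mol to -5.2 kcal/mol, a change of 0.4 kcal/mol.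

The count for this class covers 350 pairs built from 307 reactions: this change of level shifts a reaction energy by 1.9 kcal/mol and the difference within a pair by 0.7 kcal/mol, median sizes; in eight pairs out of ten the difference changes by at most 1.4 kcal/mol; ranking is possible at B3LYP-D3(BJ)/def2-SVP for 259 pairs: at B3LYP-D3(BJ)/def2-TZVP the ranking comes out the same in 220, opposite in none, too close to call in 39; this pair is part of that count.

If a further pair from the class is to be judged, the difference at B3LYP-D3(BJ)/def2-SVP is kept as the estimate at B3LYP-D3(BJ)/def2-TZVP, with 1.4 kcal/mol either way covering eight cases out of ten; in 220 of the 259 ranked pairs the lower member stays the same; single reaction energies are shifted at least twice as much, 1.9 kcal/mol against 0.7 kcal/mol in the median; what is measured is the change of level, not the error of either level.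

The rule, applied to this pair, misses by 0.4 kcal/mol, within the 1.4 kcal/mol allowed; the 4-acetylphenyl member stays the lower member, at B3LYP-D3(BJ)/def2-SVP and at B3LYP-D3(BJ)/def2-TZVP.

How often such an estimate holds was counted on some computed cases of the class; for further cases it may hold less often.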